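Which bonds have to be made and broken in `O=c1o[cH:2][c:8](C(F)(F)F)[cH:6][cH:5]1.CC(=O)[C:7]#[CH:4]>>CC(=O)[C:7]1=[CH:4][C@H:5]2C(=O)O[C@@H:2]1[C:8](C(F)(F)F)=[CH:6]2`? As drawn, from left to right, this step is a Diels-Alder reaction of a 2-pyrone with an alkyne. Two bonds form, C5-C4 and C2-C7, and no bond breaks outright; every other change is a change of bond order along the chains of carbons between those new bonds.

The pyrone `O=c1[cH:5][cH:6][c:8](C(F)(F)F)[cH:2]o1` is a six-membered ring: a ring oxygen, a carbonyl carbon, and the four carbons C2, C8, C6 and C5 in a row. C2 stands next to the ring oxygen and bears a hydrogen. C5 stands next to the carbonyl carbon and also bears a hydrogen. C8 carries the trifluoromethyl group, and C6 carries a hydrogen. The alkyne `[CH:4]#[C:7]C(C)=O` has its triple bond between C4 and C7. C7 carries an acetyl group, and C4 is the terminal carbon with its hydrogen.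

As drawn, the acetyl-bearing C7 bonds to C2, the carbon beside the ring oxygen, and the terminal C4 bonds to C5, the carbon beside the carbonyl carbon. Written with localised bonds, the pyrone has double bonds at C2-C8 and C5-C6 and a single bond at C6-C8. C8-C2 drops to a single bond, and C5-C6 drops to a single bond. C6-C8 rises to a double bond. C4-C7 drops from a triple to a double bond.

The product is bicyclic: two bridgehead carbons joined by three bridges of two atoms each. C2 and C5 are those bridgeheads, and each now bears a hydrogen and three ring bonds, with the ester link of ring oxygen and carbonyl carbon as the third bridge.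

Electronic energies in the gas phase, barriers from the separated molecules; both levels on geometries from B3LYP-D3(BJ)/def2-SVP. From B3LYP-D3(BJ)/def2-SVP to B3LYP-D3(BJ)/def2-TZVP this step's barrier goes from 15.4 kcal/mol to 19.1 kcal/mol: by +3.7 kcal/mol. Over 163 steps of the class, computed alike, that change has a median of +3.7 kcal/mol; its middle eight tenths run from +2.9 kcal/mol to +4.6 kcal/mol: this step lies inside that span. What to allow for on a next step of this class computed alike: 0.9 kcal/mol around the barrier at B3LYP-D3(BJ)/def2-SVP with the class's median added, as in eight of ten or more of these steps. On this step itself 15.4 kcal/mol with the median added gives 19.1 kcal/mol, 0.0 kcal/mol from the 19.1 kcal/mol at B3LYP-D3(BJ)/def2-TZVP: within that allowance; without the median added the miss is 3.7 kcal/mol; this step is one of the 163 steps counted.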